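Which groups sit on or next to the reacting atoms in `CO[C:1](=[CH2:9])/[CH:2]=[CH:3]/COC/[CH:4]=[CH:5]/OC>>CO[C:1]1=[CH:2][C@@H:3]2COC[C@H:4]2[C@H:5](OC)[CH2:9]1`? As drawn, from left to right, this step is an intramolecular Diels-Alder reaction.

What does the four-carbon unit carry? It runs C9, C1, C2, C3, with one double bond between C9 and C1 and another between C2 and C3, joined by the single bond C1-C2. C9 is a methylene end. C1 carries a methoxy group. C2 and C3 each hold one hydrogen.

What links this unit to the remaining double bond? C3 also carries a chain of methylene, ether oxygen and methylene, and that chain ends on C4. C4 and C5 are joined by a double bond, and each holds one hydrogen. C5 carries the second methoxy group. The reactant holds no ring.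

Which bonds change? C9-C5 forms, and C3-C4 forms. C9-C1 drops to a single bond, C2-C3 drops to a single bond, and C5-C4 drops to a single bond. C1-C2 rises to a double bond.

What is new in the product, `CO[C:1]1=[CH:2][C@@H:3]2COC[C@H:4]2[C@H:5](OC)[CH2:9]1`? It holds a six-membered carbocycle made of C1, C2, C3, C4, C5 and C9. The chain of methylene, oxygen and methylene now closes a five-membered ring through the new bond C3-C4, and this ring shares that bond with the carbocycle. The methoxy group on C1 stands on the one remaining double bond, C1-C2. C5 now bears its methoxy group, one hydrogen and the new bond to C9. C3, C4 and C5 are drawn as stereocentres.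

Barriers from the reactant at its lowest located minimum, in electronic energy, in the gas phase, on geometries optimised at B3LYP-D3(BJ)/def2-SVP.

This step's barrier reads 35.4 kcal/mol at M06-2X/def2-TZVP and 35.4 kcal/mol at ωB97M-V/def2-TZVP, a move by 0.0 kcal/mol.

In its class, 329 steps computed alike, the same change comes to +0.2 kcal/mol in the median and to between -0.2 kcal/mol and +0.7 kcal/mol in eight of ten: this step lies inside that span.

Between M06-2X/def2-TZVP and ωB97M-V/def2-TZVP the class's median move is small, +0.2 kcal/mol: on a next step of this class computed alike it is the allowance that counts: 0.5 kcal/mol around the barrier at M06-2X/def2-TZVP with the median added, as in eight of ten or more of these steps.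

Tried on this step: 35.6 kcal/mol expected, 35.4 kcal/mol found at ωB97M-V/def2-TZVP: off by 0.2 kcal/mol, inside the allowance.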